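Both reactants are five-membered rings built alike. In `C[C:9]1=[N:8][C:5](N)=[C:3](C)C1` the chain C3, C5, N8, C9 runs round the ring, and a methylene group joins C9 back to C3. C3 carries a methyl group and C5 an amino group. In the reaction `C[C:9]1=[N:8][C:5](N)=[C:3](C)C1>>C[C:9]12C[C:3]1(C)[C:5](N)=[N:8]2` the bond C9-C3 forms across the ring, C5-C3 drops to a single bond, C5-N8 rises to a double bond and C9-N8 drops to a single bond. The product `CC12CC1(C)C(N)=N2` has a three-membered ring sharing an edge with a four-membered one.

What is changed? The group on C9, an atom that takes part in the new bond. It is a methyl group in one member and a hydrogen in the other, `C[C:3]1=[C:5](N)[N:8]=[CH:9]C1`, which gives `CC12CC1N=C2N`.

What would one expect from the drawings alone? The forecaster reasoned that the methyl member would place two methyl-bearing bridgehead carbons side by side, and that their compression would already be felt at the transition state. It thought that a methyl group on the imine carbon would also stabilise the reactant a little. The forecaster judged any help from the methyl group to C9 at the transition state to be minor, and it expected the hydrogen member to react more easily by a small but clear margin.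

For the energies, the level is ωB97M-V/def2-TZVP//B3LYP-D3(BJ)/def2-SVP in the gas phase and the energies are given in electronic energy, unless something else is named; a barrier is counted from the minimum at the reactant end of the path. As to which member comes first, the blind forecast that the hydrogen member would have the lower barrier does not hold: the barrier in electronic energy above the minimum at the reactant end of the path at ωB97M-V/def2-TZVP//B3LYP-D3(BJ)/def2-SVP in the gas phase for the hydrogen member, 65.4 kcal/mol, is higher than that for the methyl member, 61.5 kcal/mol. The blind forecast of 2.0 kcal/mol for the gap by which the hydrogen member would lie below the other, both barriers taken in electronic energy above the minimum at the reactant end of the path at ωB97M-V/def2-TZVP//B3LYP-D3(BJ)/def2-SVP in the gas phase, came out 5.9 kcal/mol too large. From one member to the other, the barrier in electronic energy above the minimum at the reactant end of the path at ωB97M-V/def2-TZVP//B3LYP-D3(BJ)/def2-SVP in the gas phase of the methyl member lies 3.9 kcal/mol below that of the hydrogen member.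

How far apart are the two carbons at the saddle point? In the optimised structures, C3-C9 at the transition state of the hydrogen member, 1.99 Å, and C9-C3 at the transition state of the methyl member, 1.99 Å, are about the same. On the position along the path, the transition state is early in both members.

What charge sits on the two ends of the new bond? Here the bond orders are of Wiberg's kind, in the IAO basis and the charges are IAO charges, at B3LYP-D3(BJ)/def2-SVP. At the unchanged end, the charge on C3 at the transition state of the hydrogen member, -0.21 e, and that at the transition state of the methyl member, -0.21 e, are about the same. At the end that bears the varied group, the charge on C9 at the transition state of the methyl member, 0.34 e, is more positive than that at the transition state of the hydrogen member, 0.20 e.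

Where does the step end? The calculation finds that the reaction energy in electronic energy between the minima at the two ends of the path at ωB97M-V/def2-TZVP//B3LYP-D3(BJ)/def2-SVP in the gas phase for the hydrogen member, 36.4 kcal/mol, and that for the methyl member, 37.2 kcal/mol, are about the same.

What do the barriers look like with the energies of the geometries themselves? The methyl member shows a barrier of 62.5 kcal/mol in electronic energy above the minimum at the reactant end of the path at B3LYP-D3(BJ)/def2-SVP in the gas phase for the methyl member. The hydrogen member has a barrier of 66.1 kcal/mol in electronic energy above the minimum at the reactant end of the path at B3LYP-D3(BJ)/def2-SVP in the gas phase for the hydrogen member.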